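`CC(C)(C)Oc1cccc[c:4]1[C:3](=O)[N:6]=[N+:5]=[N-:8]`

The question is how high the barrier of this step stands at each of three levels of theory, and what the reaction energy is at each.

The ring carbon C4 carries the carbonyl carbon C3, and the ring carbon next to C4 carries a tert-butoxy group. C3 also bears the carbonyl oxygen and the azide chain, with N6 bonded to C3, N5 in the middle and N8 at the end. The step as drawn is `CC(C)(C)Oc1cccc[c:4]1[C:3](=O)[N:6]=[N+:5]=[N-:8]>>CC(C)(C)Oc1cccc[c:4]1[N:6]=[C:3]=O.[N:5]#[N:8]`. Reading across the arrow, C4-N6 forms, C4-C3 breaks and N6-N5 breaks, so the ring carbon C4 ends up bonded to nitrogen and N5 and N8 leave as dinitrogen. C3-N6 rises to a double bond, and N5-N8 to a triple bond. The step drawn here, read from left to right, is a Curtius rearrangement.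

The saddle point of this shift and the minima on both sides were optimised at B3LYP-D3(BJ)/def2-SVP. The two other levels are single points on those structures. How high does the saddle point lie above the reactant, and how far apart in energy do the two sides of the arrow stand? What follows is electronic energy at B3LYP-D3(BJ)/def2-SVP in the gas phase wherever nothing else is named, with each barrier counted from the reactant at its lowest located minimum. For the saddle point, the calculation finds a barrier in electronic energy above the reactant at its lowest located minimum at B3LYP-D3(BJ)/def2-SVP in the gas phase that comes to 35.2 kcal/mol. Next comes a reaction energy of -49.2 kcal/mol in electronic energy between the separate, relaxed molecules of the two sides at B3LYP-D3(BJ)/def2-SVP in the gas phase.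

What does M06-2X/6-311+G(d,p) give on those structures? Its single points yield a barrier in electronic energy above the reactant at its lowest located minimum at M06-2X/6-311+G(d,p)//B3LYP-D3(BJ)/def2-SVP in the gas phase that comes to 30.0 kcal/mol. In electronic energy in the gas phase, the change from B3LYP-D3(BJ)/def2-SVP to M06-2X/6-311+G(d,p)//B3LYP-D3(BJ)/def2-SVP lowers the barrier, counted from the reactant at its lowest located minimum, by 5.2 kcal/mol. For the two sides of the arrow, the same single points yield a reaction energy of -59.2 kcal/mol in electronic energy between the separate, relaxed molecules of the two sides at M06-2X/6-311+G(d,p)//B3LYP-D3(BJ)/def2-SVP in the gas phase.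

What, then, does PBE0-D3(BJ)/def2-SVP give on the same structures? Here the saddle point comes out with a barrier in electronic energy above the reactant at its lowest located minimum at PBE0-D3(BJ)/def2-SVP//B3LYP-D3(BJ)/def2-SVP in the gas phase that comes to 40.2 kcal/mol. In electronic energy in the gas phase, the change from B3LYP-D3(BJ)/def2-SVP to PBE0-D3(BJ)/def2-SVP//B3LYP-D3(BJ)/def2-SVP raises the barrier, counted from the reactant at its lowest located minimum, by 4.9 kcal/mol. The two sides of the arrow stand at a reaction energy of -45.2 kcal/mol in electronic energy between the separate, relaxed molecules of the two sides at PBE0-D3(BJ)/def2-SVP//B3LYP-D3(BJ)/def2-SVP in the gas phase.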